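What did the forecaster have to go on? It had the drawn structures, the list of bonds that change, and the method; it had no energy, no distance and no bond order. The open chain is `C/[C:9](O)=[N:6]/[C:1](O)=[CH:3]/N`, and the ring is `C[C@:9]1(O)[N:6]=[C:1](O)[C@H:3]1N`. Anyone can read the connectivity off these drawings. C9 carries a methyl and a hydroxy group and is joined to N6. N6 is joined to C1, which carries the second hydroxy group. C1 is joined to C3, which carries the amino group. In the product C9-C3 is a new bond, and a four-membered ring closes. No bond breaks.

How high a barrier would such a closure ask for? The forecaster reasoned that making a small ring out of a conjugated open chain should be costly. It reasoned that the groups on the two chain ends would both push electrons the same way, so that they should take only a little off the barrier. It thought the methyl group on C9 would get somewhat in the way as the ends twist. Where on the path would the saddle point lie? The forecaster judged the ring to be the less stable side, and it expected a late transition state with the new bond already fairly short.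

What has to be known first is whether the path has any stop on it: the path runs in one stage, and the saddle point has a single imaginary frequency of 479i cm-1. The reacting atoms there form a ring of four atoms. The next thing to know is the gap between the two chain ends. The optimised saddle point has C9-C3 measuring 2.18 Å at the transition state, against C9-C3 measuring 1.59 Å at the product end of the path. The blind forecast of 2.12 Å for C9-C3 at the transition state is 0.06 Å shorter than the calculated value and counts as a hit.

A distance alone does not tell what the climb costs, and an energy needs its convention: unless something else is named, an energy here is an electronic energy at ωB97M-V/def2-TZVP on geometries from B3LYP-D3(BJ)/def2-SVP in the gas phase, and a barrier is counted from the minimum at the reactant end of the path. The calculation finds a barrier of 42.6 kcal/mol in electronic energy above the minimum at the reactant end of the path at ωB97M-V/def2-TZVP//B3LYP-D3(BJ)/def2-SVP in the gas phase. On that height, the blind forecast of 39.0 kcal/mol for the barrier in electronic energy above the minimum at the reactant end of the path at ωB97M-V/def2-TZVP//B3LYP-D3(BJ)/def2-SVP in the gas phase lies 3.6 kcal/mol under the calculated value. The other end of the path is fixed by a reaction energy in electronic energy between the minima at the two ends of the path at ωB97M-V/def2-TZVP//B3LYP-D3(BJ)/def2-SVP in the gas phase that comes to 5.2 kcal/mol.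

How far has the bonding come at the top? Here a second convention is needed: the charges are IAO charges and the bond orders are of Wiberg's kind, in the IAO basis, at B3LYP-D3(BJ)/def2-SVP. The chain ends share a bond order of 0.42 for C9-C3 at the transition state, and C9-C3 has covered 44% of the way to its product bond order. Around the rest of the ring stand a bond order of 1.20 for C9-N6, a bond order of 1.46 for C1-N6 and a bond order of 1.21 for C1-C3. Do the ends change their charge on the way? C9 carries 0.37 e on C9 at the reactant end of the path and 0.34 e on C9 at the transition state. For the other end the values are -0.15 e on C3 at the reactant end of the path and -0.16 e on C3 at the transition state. As to the place of the saddle point on the path, the blind forecast that the transition state would be late does not hold: this is a central transition state.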